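On first seeing `C[C:4](=[CH2:5])/[CH:1]=[CH:2]/Cl.C[C:3]#[C:8]C#N>>C[C:4]1=[CH:1][C@H:2](Cl)[C:8](C#N)=[C:3](C)[CH2:5]1`, the forecaster reasoned that the real question would be how symmetrically the new bonds would form. As drawn, from left to right, this step is a Diels-Alder reaction with an alkyne as the dienophile. Partner A is `[CH2:5]=[C:4](C)/[CH:1]=[CH:2]/Cl`, which bears C1, C2, C4 and C5, and partner B is `C[C:3]#[C:8]C#N`, which bears C3 and C8. Two bonds form, C5-C3 and C2-C8, and a ring of six atoms closes. The chlorine sits on C2 and a methyl group on C4; on the other molecule the cyano group sits on C8 and a methyl group on C3. In the drawn product C4-C1 rises to a double bond, C5-C4 and C1-C2 drop to single bonds, and C3-C8 drops from a triple to a double bond.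

The forecaster reasoned that the cyano group would polarize the alkyne and make C3 the more electrophilic site. It reasoned that the chlorine on C2 would act as a pi donor and push electron density toward C5, and it thought that the methyl group on C4 would reinforce that push. The pairing of C5 with C3 should then be the matched one, and that bond should be the more advanced despite the methyl group on C3. The C2-C8 bond should lag and be clearly longer. The forecaster assumed a weak donor and a singly activated alkyne, and it concluded that the imbalance would stay moderate. The forecaster thought that a methyl-bearing alkyne and a mildly activated diene would both hold the reaction back, and it inferred a barrier to match. The forecaster expected a central transition state, roughly midway along the path.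

The calculation locates a saddle point with a single imaginary frequency of 406i cm-1. The path runs in one stage. The optimised structure at that point has C5-C3 measuring 2.09 Å at the transition state. The forecast of 2.14 Å for C5-C3 turned out 0.05 Å too long, which counts as a hit. The other new contact appears as C2-C8 measuring 2.56 Å. The forecast of 2.38 Å for C2-C8 turned out 0.18 Å too short. For comparison, the closed ring has C5-C3 measuring 1.50 Å at the product end of the path and C2-C8 measuring 1.50 Å.

Lengths are one measure of progress, and bond orders are another. The bond orders are of Wiberg's kind, in the IAO basis and the charges are IAO charges, at B3LYP-D3(BJ)/def2-SVP. The two new bonds appear as C5-C3 with a bond order of 0.40 at the transition state and C2-C8 with a bond order of 0.18. Within the diene unit the calculation has C4-C1 with a bond order of 1.29, C5-C4 with a bond order of 1.46 and C1-C2 with a bond order of 1.58. The former alkyne unit shows C3-C8 with a bond order of 2.28. C5-C3 has covered 39% of the way to its product bond order, and C2-C8 has covered 18% of the way to its product bond order. The two forming bonds have made 29% of their change in bond order on average. The blind forecast that the transition state would be central does not hold: the transition state is early.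

The frontier orbitals of the two molecules come next, with the HOMO of partner A at -6.4 eV at B3LYP-D3(BJ)/def2-SVP and the LUMO of partner B at -1.2 eV at B3LYP-D3(BJ)/def2-SVP. The gap from the HOMO of partner B to the LUMO of partner A at B3LYP-D3(BJ)/def2-SVP, 7.0 eV, is larger than the gap from the HOMO of partner A to the LUMO of partner B at B3LYP-D3(BJ)/def2-SVP, 5.2 eV.

That leaves the energy of the step. Unless something else is named, barriers are counted from the separated molecules and given in electronic energy, in the gas phase, at PBE0-D3(BJ)/def2-TZVP//B3LYP-D3(BJ)/def2-SVP. Across the whole step the calculation gives a -67.7 kcal/mol reaction energy in electronic energy between the separate, relaxed molecules of the two sides at PBE0-D3(BJ)/def2-TZVP//B3LYP-D3(BJ)/def2-SVP in the gas phase. The climb can be divided between the cost of deforming each partner and the attraction between them. The 15.4 kcal/mol of electronic energy to distort partner A, the 16.4 kcal/mol of electronic energy to distort partner B and the electronic interaction energy of -14.8 kcal/mol between them add up to the barrier of 17.0 kcal/mol in electronic energy above the separated molecules at B3LYP-D3(BJ)/def2-SVP in the gas phase. The electronic distortion energy of partner A at B3LYP-D3(BJ)/def2-SVP in the gas phase, 15.4 kcal/mol, and that of partner B, 16.4 kcal/mol, are about the same. The reference figure for the climb is a 17.8 kcal/mol barrier in electronic energy above the separated molecules at PBE0-D3(BJ)/def2-TZVP//B3LYP-D3(BJ)/def2-SVP in the gas phase. The blind forecast of 21.5 kcal/mol for the barrier in electronic energy above the separated molecules at PBE0-D3(BJ)/def2-TZVP//B3LYP-D3(BJ)/def2-SVP in the gas phase turned out 3.7 kcal/mol too high.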